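Notes to self on this step: `C[CH:2]=[N+:9]=[N-:7].CCC[C:3]#[C:6]C>>CCC[C:3]1=[C:6](C)[N:7]=[N:9][C@@H:2]1C`. On seeing these two structures the forecaster thought of a reactive diazo compound meeting an unactivated internal alkyne.

The step drawn here, read from left to right, is a 1,3-dipolar cycloaddition of a diazo compound to an alkyne.

In the labels, partner A is `C[CH:2]=[N+:9]=[N-:7]`, which bears C2, N7 and N9, and partner B is `C[C:6]#[C:3]CCC`, which bears C3 and C6. C2 carries a methyl group and a hydrogen and is joined to N9, the middle nitrogen, which bears the formal plus charge. N7 is the terminal nitrogen, with the formal minus charge. C3 carries the propyl chain and C6 a methyl group, and the two carbons are triply bonded. Two bonds form, C2-C3 and N7-C6. C2-N9 drops to a single bond and C3-C6 drops to a double bond. As drawn, N9-N7 is a double bond on both sides of the arrow.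

The forecaster reasoned that the alkyl groups would give the alkyne no strong electronic push, and it guessed a barrier above the complex of the two partners on those grounds. The forecaster expected the highest occupied orbital of the diazo compound to govern the step, with its largest coefficient on C2. It reasoned that C2-C3 should therefore be the shorter of the two forming bonds at the transition state. The two alkyl groups of the alkyne were thought to be electronically alike, and the forecaster expected the difference between the bonds to stay modest for that reason. It concluded that the electron distribution of the diazo group itself would be the main source of that difference. The forecaster guessed a length for each forming bond on this picture. The forecaster reasoned that a strongly exothermic step should pass through an early transition state. Both forming bonds should still be long there, well beyond single-bond values, and the alkyne should have bent only a little.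

Now the calculation. The saddle point has a single imaginary frequency of 437i cm-1, and the path has a single stage.

The carbon-carbon contact comes up now. The optimised structure has a C2-C3 distance of 2.27 Å at the transition state. The forecast of 2.25 Å for C2-C3 was 0.02 Å too short, which counts as a hit. On the nitrogen side there is an N7-C6 distance of 2.34 Å. The forecast of 2.45 Å for N7-C6 was 0.11 Å too long, which counts as a hit. For scale, the product minimum shows a C2-C3 distance of 1.51 Å at the product end of the path and an N7-C6 distance of 1.44 Å. Turning to the vibration at the saddle point, C2-C3 makes up 60% of the stretching of the two forming bonds in the imaginary mode, and N7-C6 makes up 40% of the stretching of the two forming bonds in the imaginary mode.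

How far have the bonds come? One convention is needed here: charges are IAO charges and bond orders are Wiberg bond orders in the IAO basis, at B3LYP-D3(BJ)/def2-SVP. The bond order of C2-C3 at the transition state, 0.29, and that of N7-C6, 0.24, are about the same. The bonds already present in the partners stand at a C2-N9 bond order of 1.31 at the transition state, a C3-C6 bond order of 2.50 and an N9-N7 bond order of 2.28. In terms of progress, C2-C3 has made 29% of its change in bond order, and N7-C6 has made 22% of its change in bond order. On average the two forming bonds stand at 26% of their change in bond order. The blind forecast that the transition state would be early holds: this is an early transition state.

Charge shifts as well: partner A has given up 0.08 e of charge at the transition state, and partner B has taken up 0.08 e of charge at the transition state.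

Energies now: here the level is ωB97M-V/def2-TZVP//B3LYP-D3(BJ)/def2-SVP in the gas phase, energies are told in electronic energy and a barrier is measured from the complex of the two partners, save where something else is named. The whole step comes out at a -52.8 kcal/mol reaction energy at ωB97M-V/def2-TZVP//B3LYP-D3(BJ)/def2-SVP in the gas phase, in electronic energy, between the minima at the two ends of the path.

What does it cost to bend the partners into their saddle-point shapes? The electronic distortion energy of partner B at B3LYP-D3(BJ)/def2-SVP in the gas phase, 11.0 kcal/mol, is smaller than that of partner A, 16.7 kcal/mol. The 16.7 kcal/mol of electronic energy to distort partner A, the 11.0 kcal/mol of electronic energy to distort partner B and the electronic interaction energy of -13.3 kcal/mol between them add up to the barrier of 14.4 kcal/mol in electronic energy above the separated molecules at B3LYP-D3(BJ)/def2-SVP in the gas phase.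

A look at continuum solvent: going from the gas phase to the SMD (solvation model based on density) continuum model of acetonitrile at B3LYP-D3(BJ)/def2-SVP, in electronic energy, raises the barrier, counted from the separated molecules, by 1.1 kcal/mol. For the other solvent, going from the gas phase to the SMD (solvation model based on density) continuum model of toluene at B3LYP-D3(BJ)/def2-SVP, in electronic energy, moves the barrier, counted from the separated molecules, by 1.0 kcal/mol: the two values count as about the same.

The climb from the complex now, level by level. Start with a barrier of 19.7 kcal/mol at B3LYP-D3(BJ)/def2-TZVP//B3LYP-D3(BJ)/def2-SVP in the gas phase, in electronic energy, above the complex of the two partners. Then comes a barrier of 20.2 kcal/mol at M06-2X/6-31G(d)//B3LYP-D3(BJ)/def2-SVP in the gas phase, in electronic energy, above the complex of the two partners. After that stands a barrier of 21.5 kcal/mol at ωB97X-D/6-311+G(d,p)//B3LYP-D3(BJ)/def2-SVP in the gas phase, in electronic energy, above the complex of the two partners. For the level named above, the calculation has a barrier of 20.6 kcal/mol at ωB97M-V/def2-TZVP//B3LYP-D3(BJ)/def2-SVP in the gas phase, in electronic energy, above the complex of the two partners. The blind forecast of 18.0 kcal/mol for the barrier in electronic energy above the complex of the two partners at ωB97M-V/def2-TZVP//B3LYP-D3(BJ)/def2-SVP in the gas phase was 2.6 kcal/mol too low.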